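Which groups sit at the reacting atoms? The step as drawn is `C[S:6]C(F)(F)F.CC(C)[C:7](=[O:5])[O:2][OH:1]>>C[S@@:6](C(F)(F)F)=[O:1].CC(C)[C:7]([OH:5])=[O:2]`.

As drawn, from left to right, this step is an oxidation of a sulfide or thiophene at sulfur by a peracid.

What does the sulfide bring? Its sulfur, S6, stands between a methyl group and a trifluoromethyl group, whose carbon bears three fluorines. S6 carries no oxygen as drawn.

What does the peracid bring? Its carbonyl carbon, C7, bears an isopropyl group. C7 also carries O5 by a double bond and O2 by a single bond. O2 is joined to O1, and O1 bears the hydrogen H1. The chain of atoms from C7 through O2 and O1 to H1 holds every bond of the peracid that changes, apart from the carbonyl bond to O5.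

Which bonds must form and which must break? Two bonds form and two break. O1-O2 breaks and S6-O1 forms: the oxygen O1 passes from the peracid to the sulfur. O1-H1 breaks and H1-O5 forms: the hydrogen H1 passes to the carbonyl oxygen.

What happens at C7? Both of its oxygens stay on it, and their roles are exchanged. O2-C7 rises to a double bond, and C7-O5 drops to a single bond.

What is new in the products? The new sulfur-oxygen bond, drawn double, makes S6 a stereocentre, and one configuration is drawn there. The peracid has become a carboxylic acid, with H1 on its hydroxyl oxygen.

On geometries from B3LYP-D3(BJ)/def2-SVP throughout: electronic energies in the gas phase, with barriers from the separated molecules.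

Between B3LYP-D3(BJ)/def2-SVP and ωB97M-V/def2-TZVP this step's barrier moves by +10.2 kcal/mol: from 13.0 kcal/mol to 23.2 kcal/mol.

In its class, 68 steps computed alike, the same change comes to +10.6 kcal/mol in the median and to between +9.8 kcal/mol and +12.3 kcal/mol in eight of ten: this step lies inside that span.

For a next step of this class computed alike: add the class's median to the barrier at B3LYP-D3(BJ)/def2-SVP and allow for 1.7 kcal/mol: in eight of ten or more of these steps the sum lay that near the barrier at ωB97M-V/def2-TZVP.

For this step too the sum came within the allowance: 23.6 kcal/mol, 0.4 kcal/mol from its barrier at ωB97M-V/def2-TZVP; without the median added the miss is 10.2 kcal/mol; this step is itself among the 68 steps counted.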